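`CC[S@:3]([CH2:1][CH3:9])=[N:6]S(=O)(=O)c1ccco1`

Look at S3 in `CC[S:3]([CH2:1][CH3:9])=[N:6]S(=O)(=O)c1ccco1`: two ethyl groups sit on it, and a double bond runs from it to N6. N6 carries a sulfonyl group, and that sulfonyl group carries a furan ring. One of the ethyl groups is bonded to S3 through C1, and its other carbon, C9, bears H9.

Now follow each atom through the step: `CC[S@:3]([CH2:1][CH3:9])=[N:6]S(=O)(=O)c1ccco1>>[CH2:9]=[CH2:1].CC[S:3][NH:6]S(=O)(=O)c1ccco1`. What has to change? H9-N6 forms, H9-C9 breaks, C1-S3 breaks, S3-N6 drops to a single bond, and C9-C1 rises to a double bond.

The step drawn here, read from left to right, is a syn elimination of a sulfilimine over five centres, the nitrogen taking the beta hydrogen, giving an alkene and a sulfenamide.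

What would you expect from these structures? The forecaster reasoned that the sulfonyl group would pull electron density from N6 and leave a weaker internal base. It expected this to raise the barrier, and it judged that the plain ethyl group would give H9 no extra activation. The forecaster expected the cyclic transition state to demand thermal energy. It expected the electronic balance of the step to end uphill, and it thought the sulfonyl group on nitrogen would help to keep that cost in check.

So how high is the barrier? Here the level is ωB97M-V/def2-TZVP//B3LYP-D3(BJ)/def2-SVP in the gas phase, energies are told in electronic energy and a barrier is measured from the reactant at its lowest located minimum, save where something else is named. For this saddle point, the calculation gives a barrier of 34.8 kcal/mol at ωB97M-V/def2-TZVP//B3LYP-D3(BJ)/def2-SVP in the gas phase, in electronic energy, above the reactant at its lowest located minimum. The blind forecast of 29.0 kcal/mol for the barrier in electronic energy above the reactant at its lowest located minimum at ωB97M-V/def2-TZVP//B3LYP-D3(BJ)/def2-SVP in the gas phase lies 5.8 kcal/mol under the calculated value.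

But which barrier do you mean? Take zero-point energy on board and you have a barrier of 31.1 kcal/mol at ωB97M-V/def2-TZVP//B3LYP-D3(BJ)/def2-SVP in the gas phase, in electronic energy with zero-point energy, above the reactant at its lowest located minimum. For enthalpy you get a barrier of 30.9 kcal/mol at ωB97M-V/def2-TZVP//B3LYP-D3(BJ)/def2-SVP in the gas phase, in enthalpy, above the reactant at its lowest located minimum.

The free energy of activation is the gap in free energy between the transition state and the reactant, the quantity that governs the rate of the step. With harmonic vibrations, the calculation arrives at a barrier of 31.2 kcal/mol at ωB97M-V/def2-TZVP//B3LYP-D3(BJ)/def2-SVP in the gas phase, in free energy (harmonic, 1 atm), above the reactant at its lowest located minimum. Change the standard state and the same treatment yields a barrier of 31.2 kcal/mol at ωB97M-V/def2-TZVP//B3LYP-D3(BJ)/def2-SVP in the gas phase, in free energy (harmonic, 1 M), above the reactant at its lowest located minimum. And the low modes? Their treatment after Grimme leads you to a barrier of 31.3 kcal/mol at ωB97M-V/def2-TZVP//B3LYP-D3(BJ)/def2-SVP in the gas phase, in free energy (low modes after Grimme, 1 atm), above the reactant at its lowest located minimum. Change the standard state once again and you reach a barrier of 31.3 kcal/mol at ωB97M-V/def2-TZVP//B3LYP-D3(BJ)/def2-SVP in the gas phase, in free energy (low modes after Grimme, 1 M), above the reactant at its lowest located minimum.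

Where does the count begin? So far, every barrier has stood on the reactant at its lowest located minimum. The minimum at the reactant end of the path is a starting point of its own, and from there you find a barrier of 34.7 kcal/mol at ωB97M-V/def2-TZVP//B3LYP-D3(BJ)/def2-SVP in the gas phase, in electronic energy, above the minimum at the reactant end of the path.

Where does the step lead? The path ends at a reaction energy of 2.5 kcal/mol at ωB97M-V/def2-TZVP//B3LYP-D3(BJ)/def2-SVP in the gas phase, in electronic energy, between the minima at the two ends of the path. The same ends show a reaction energy of -5.6 kcal/mol at B3LYP-D3(BJ)/def2-SVP in the gas phase, in electronic energy, between the minima at the two ends of the path. Full separation brings a reaction energy of 7.6 kcal/mol at ωB97M-V/def2-TZVP//B3LYP-D3(BJ)/def2-SVP in the gas phase, in electronic energy, between the separate, relaxed molecules of the two sides. The blind forecast of 6.0 kcal/mol for the reaction energy in electronic energy between the separate, relaxed molecules of the two sides at ωB97M-V/def2-TZVP//B3LYP-D3(BJ)/def2-SVP in the gas phase lies 1.6 kcal/mol under the calculated value and counts as a hit.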